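`CO[c:3]1o[cH:5][cH:7][cH:8]1.c1cncc(C[CH:2]=[O:6])c1`

What barrier does this step have at each level of theory on offer, and how far do the numbers differ from one level to the next? The methoxy group sits on C3 of the furan ring, next to the ring oxygen. C5 stands on the other side of that oxygen and bears a hydrogen, as do C7 and C8. In the second molecule, C2 is the aldehyde carbon, double bonded to O6, and it bears a methylene group that leads to the pyridine ring. The step as drawn is `CO[c:3]1o[cH:5][cH:7][cH:8]1.c1cncc(C[CH:2]=[O:6])c1>>CO[C@@:3]12O[C@@H:5]([CH:7]=[CH:8]1)[O:6][C@H:2]2Cc1cccnc1`. The step drawn here, read from left to right, is a hetero-Diels-Alder reaction of a diene with a heterodienophile. Two bonds form, C3-C2 and C5-O6. C2-O6 drops to a single bond, C3-C8 and C7-C5 each drop to a single bond, and C8-C7 rises to a double bond. In the product, C3 carries the methoxy group, the furan oxygen, C8 and C2, while C5 carries the furan oxygen, O6, C7 and a hydrogen. At the saddle point the reacting atoms form a ring of six atoms, and the transition state is endo.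

The saddle point and the minima on both sides were optimised at B3LYP-D3(BJ)/def2-SVP. Every other level here is a single point on those geometries. How high is the barrier, and what is the energy of the reaction? Unless something else is named, barriers are counted from the separated molecules and given in electronic energy, in the gas phase, at B3LYP-D3(BJ)/def2-SVP. For this step the calculation finds a barrier that comes to 20.7 kcal/mol in electronic energy above the separated molecules at B3LYP-D3(BJ)/def2-SVP in the gas phase. Beside it stands a reaction energy that comes to 1.4 kcal/mol in electronic energy between the separate, relaxed molecules of the two sides at B3LYP-D3(BJ)/def2-SVP in the gas phase.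

What do the single points give? The next level to take is ωB97M-V/def2-TZVP. Here the saddle point carries a barrier that comes to 23.5 kcal/mol in electronic energy above the separated molecules at ωB97M-V/def2-TZVP//B3LYP-D3(BJ)/def2-SVP in the gas phase. The two sides of the step come out with a reaction energy that comes to -2.5 kcal/mol in electronic energy between the separate, relaxed molecules of the two sides at ωB97M-V/def2-TZVP//B3LYP-D3(BJ)/def2-SVP in the gas phase. Set against B3LYP-D3(BJ)/def2-SVP, ωB97M-V/def2-TZVP//B3LYP-D3(BJ)/def2-SVP raises the barrier, counted from the separated molecules, by 2.8 kcal/mol; both barriers are in electronic energy in the gas phase.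

The remaining level is ωB97X-D/6-311+G(d,p). The saddle point now has a barrier that comes to 24.1 kcal/mol in electronic energy above the separated molecules at ωB97X-D/6-311+G(d,p)//B3LYP-D3(BJ)/def2-SVP in the gas phase. For the two sides the single points yield a reaction energy that comes to 0.2 kcal/mol in electronic energy between the separate, relaxed molecules of the two sides at ωB97X-D/6-311+G(d,p)//B3LYP-D3(BJ)/def2-SVP in the gas phase. Set against B3LYP-D3(BJ)/def2-SVP, ωB97X-D/6-311+G(d,p)//B3LYP-D3(BJ)/def2-SVP raises the barrier, counted from the separated molecules, by 3.4 kcal/mol; both barriers are in electronic energy in the gas phase.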